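The forecaster's first thought about `c1ccsc1-c1ccc(/[CH:5]=[CH:7]/C(=O)NO)cc1.[CH:4]1[CH:8]=[CH:9]C[CH:1]=1.c1ccccc1Nc1c(Nc2ccccc2)c(=O)c1=O>>c1sc(cc1)-c1ccc([C@H:5]2[C@@H:9]3C[C@@H:1]([CH:4]=[CH:8]3)[C@@H:7]2C(=O)NO)cc1.c1ccc(cc1)Nc1c(c(=O)c1=O)Nc1ccccc1` was that the cyclopentadiene would add across the C7-C5 double bond of the substrate and that the diphenylsquaramide would come through unchanged. The reaction is a Diels-Alder reaction of an unsaturated carbonyl compound with a squaramide beside it. The forecaster was given the drawings, the bonds that change, the method and what was asked, and no number.

What has to be known first? How high should the barrier be? The forecaster reasoned that a diene locked in its reactive shape and rich in electrons should help the reaction. It judged that the substrate would be only moderately activated. The forecaster argued that the aryl group on C5 would lose part of its conjugation with the double bond. It expected that group to slow the reaction as well. The forecaster assumed that the diphenylsquaramide would act as a double donor to the carbonyl oxygen of the substrate. It expected that contact to lower the acceptor orbital and take part of the height off the barrier. From these points the forecaster inferred a single figure for the barrier.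

How long should the two new bonds be at the saddle point? The forecaster reasoned that the carbonyl group would polarise the alkene and make C5 the electrophilic end. It concluded that C5-C9 should therefore be the shorter of the two. The forecaster thought that the aryl group would work against this to some extent. It judged that the asynchronicity should be moderate. The forecaster guessed one length for each bond on these grounds.

Now each of these has to be tested against a number, and the source of the numbers has to be plain. The origin of energies and geometries is the neural network potential OrbMol v2. The potential mimics ωB97M-V/def2-TZVPD. Geometries and energies both carry a correction from a small network trained on like steps at the potential's target DFT level. Gas-phase electronic energy is meant, measured from the reactant-side minimum; at the start of the path the molecules lie together as a single complex. How high is the barrier, then? The calculation returns a 23.1 kcal/mol barrier. The blind forecast of 17.0 kcal/mol for the barrier came out 6.1 kcal/mol too low. Next comes a -16.6 kcal/mol reaction energy, between the minima at either end, with the products still together as one complex. A single conformer and arrangement of the partners was followed, and a lower one may exist.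

What must be asked after the energies is what the bonds look like at the saddle point. The Wiberg bond orders were taken from GFN2-xTB. The drawn double bond of the substrate shows a bond order of 1.39 for C7-C5 at the transition state. The ring of the cyclopentadiene shows a bond order of 1.42 for C9-C8, a bond order of 1.49 for C4-C1 and a bond order of 1.40 for C8-C4. The two new bonds stand at a bond order of 0.37 for C5-C9 and a bond order of 0.25 for C7-C1.

What do the lengths say? In the product the two new bonds have a C5-C9 separation of 1.57 Å at the path's product end and a C7-C1 distance of 1.56 Å in the path's last minimum. The computed saddle point shows C5-C9 of length 2.09 Å. The forecast of 2.12 Å for C5-C9 proved 0.03 Å too long. The same structure has C7-C1 measuring 2.33 Å at the transition state. The guess of 2.38 Å for C7-C1 ended up 0.05 Å too long. The drawing leaves out a hydrogen bond from a hydrogen on nitrogen of the diphenylsquaramide to a carbonyl oxygen (two bonds from C7), present at all three points. Not drawn is a hydrogen bond at the transition state and at the end, from another hydrogen on nitrogen of the diphenylsquaramide to a carbonyl oxygen (two bonds from C7). The carbonyl group on the alkene lies away from the diene (exo), and the other approach is not told here.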